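Start with `C[N+:5](=[CH2:2])[N-:3]C(=O)c1ccccc1`. Its methylene carbon C2 carries two hydrogens and is double-bonded to N5. N5 carries a methyl group and a formal positive charge. Next to it stands N3, with a formal negative charge and the benzoyl group on it, the carbonyl carbon of that group bonded directly to N3. The partner is `FC(F)(F)[C:7]#[CH:1]`, a terminal alkyne. Its carbon C1 carries only a hydrogen, and its carbon C7 carries the trifluoromethyl group. One molecule offers two different ends, C2 and N3, and the other offers two different carbons, C1 and C7.

Which ends can join? C2 and N3 each need a new partner on the alkyne, and there are two ways to pair them. On the path called substituted carbon at carbon, drawn as `C[N+:5](=[CH2:2])[N-:3]C(=O)c1ccccc1.FC(F)(F)[C:7]#[CH:1]>>C[N:5]1[CH2:2][C:7](C(F)(F)F)=[CH:1][N:3]1C(=O)c1ccccc1`, C2-C7 forms and N3-C1 forms. On the path called substituted carbon at nitrogen, drawn as `C[N+:5](=[CH2:2])[N-:3]C(=O)c1ccccc1.FC(F)(F)[C:7]#[CH:1]>>C[N:5]1[CH2:2][CH:1]=[C:7](C(F)(F)F)[N:3]1C(=O)c1ccccc1`, C2-C1 forms and N3-C7 forms. In either case C2-N5 drops to a single bond and C1-C7 drops to a double bond. Each product has a five-membered ring. The trifluoromethyl group stands on the ring carbon bonded to C2 in one product and on the ring carbon bonded to N3 in the other.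

Which pairing should the structures favour? The forecaster reasoned that the benzoyl group would draw the negative charge into its carbonyl and leave N3 a poor nucleophile. It mistook C2 for the nucleophilic end, which in an azomethine imine such as this is the end nitrogen, N3. The forecaster thought that the trifluoromethyl group would pull on the alkyne and make the remote carbon C1 the electrophilic one. On the forecaster's reasoning, the best match should then be C2 on C1, with N3 closing onto C7. The forecaster argued that the rival pairing would carry an electronic penalty. The forecaster judged that the trifluoromethyl group beside N3 would take back part of that preference. The forecaster expected that the substituted carbon at nitrogen path would have the lower barrier, and it guessed a figure for the gap.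

Unless something else is named, an energy here is an electronic energy at ωB97M-V/def2-TZVP on geometries from B3LYP-D3(BJ)/def2-SVP in the gas phase, and a barrier is counted from the separated molecules. The blind forecast that the substituted carbon at nitrogen path would have the lower barrier does not hold: the barrier in electronic energy above the separated molecules at ωB97M-V/def2-TZVP//B3LYP-D3(BJ)/def2-SVP in the gas phase on the substituted carbon at nitrogen path, 8.3 kcal/mol, is higher than that on the substituted carbon at carbon path, 6.5 kcal/mol. The blind forecast of 2.5 kcal/mol for the gap by which the substituted carbon at nitrogen path would lie below the other, both barriers taken in electronic energy above the separated molecules at ωB97M-V/def2-TZVP//B3LYP-D3(BJ)/def2-SVP in the gas phase, came out 4.3 kcal/mol too large.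

What does the calculation say between the two paths? The substituted carbon at carbon path is favoured over the substituted carbon at nitrogen path, of the paths computed. In figures, the barrier in electronic energy above the separated molecules at ωB97M-V/def2-TZVP//B3LYP-D3(BJ)/def2-SVP in the gas phase of the substituted carbon at carbon path lies 1.8 kcal/mol below that of the substituted carbon at nitrogen path.

Which distances mark the two saddle points? The optimised structures show 2.31 Å for C2-C7 and 2.26 Å for N3-C1 at the transition state of the substituted carbon at carbon path, and 2.19 Å for C2-C1 and 2.45 Å for N3-C7 at the transition state of the substituted carbon at nitrogen path.

A second measure of the new bonds comes next. By bond order is meant the Wiberg bond order in the IAO basis, at B3LYP-D3(BJ)/def2-SVP. How far have the forming bonds come? The mean share of their change in bond order that the two forming bonds have made at the transition state of the substituted carbon at nitrogen path, 25%, and that at the transition state of the substituted carbon at carbon path, 23%, are about the same. And where on each path does the saddle point stand? The transition state is early in both paths.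

Do the two forming bonds keep pace with each other on each path? The synchronicity at the transition state of the substituted carbon at nitrogen path, 0.73, is smaller than that at the transition state of the substituted carbon at carbon path, 0.95. Bond by bond, C2-C7 and N3-C1 are about equally far along at the transition state of the substituted carbon at carbon path.

Each path ends in its own ring. The ring `CN1CC(C(F)(F)F)=CN1C(=O)c1ccccc1` comes with a reaction energy on the substituted carbon at carbon path of -66.8 kcal/mol in electronic energy between the separate, relaxed molecules of the two sides at ωB97M-V/def2-TZVP//B3LYP-D3(BJ)/def2-SVP in the gas phase. The ring `CN1CC=C(C(F)(F)F)N1C(=O)c1ccccc1` comes with a reaction energy on the substituted carbon at nitrogen path of -61.1 kcal/mol in electronic energy between the separate, relaxed molecules of the two sides at ωB97M-V/def2-TZVP//B3LYP-D3(BJ)/def2-SVP in the gas phase.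

One further pair of barriers remains to be read. At the geometries' own level, the barrier in electronic energy above the separated molecules at B3LYP-D3(BJ)/def2-SVP in the gas phase on the substituted carbon at nitrogen path, 3.3 kcal/mol, is higher than that on the substituted carbon at carbon path, 2.0 kcal/mol.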